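A: On seeing the structures, the forecaster thought of a single hydrogen shift tied to the cutting of a carbon-carbon bond. The reactant is `[H]/N=C\C(C)C(N)=O`, and the products are `CC=C=N` and `NC=O`.

B: With labels, please.

A: `[H]/N=[CH:6]\[CH:3](C)[C:1](N)=O>>C[CH:3]=[C:6]=N.N[CH:1]=O`. C6 is the imine carbon and carries H6. C3 bears the methyl group and is bonded to both C6 and C1. C1 is the amide carbon. Between reactant and products, C1-H6 forms, C6-H6 breaks and C3-C1 breaks. C6, C3, C1 and H6 make a ring of four atoms at the saddle point.

B: What did the forecaster make of that ring?

A: The forecaster reasoned that a hydrogen bridging two carbons kept close by such a short chain would have poor overlap. It reasoned that a four-centre transfer of this kind should carry a high barrier, and it expected only small help from the groups. The forecaster thought that the imine nitrogen would let C6 turn into the middle carbon of a cumulated unit. It thought that the methyl group would do a little for the new double bond.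

B: And the look of the transition state?

A: The forecaster judged the two products to be the poorer side in energy, so it expected a late transition state. It pictured C3-C1 as considerably stretched there. It expected C1-H6 to be well formed but not at its final length.

B: Then the geometry. What does the saddle point look like?

A: The calculation gives C1-H6 at 1.26 Å and C6-H6 at 1.88 Å and C3-C1 at 1.64 Å at the transition state. On the two bonds to hydrogen: C6-H6 at the transition state, 1.88 Å, is longer than C1-H6, 1.26 Å.

B: Lengths are one gauge. What about bond orders?

A: A word on definitions: charges are IAO charges and bond orders are Wiberg bond orders in the IAO basis, at B3LYP-D3(BJ)/def2-SVP on the data set's geometries. The calculation then gives C1-H6 with a bond order of 0.65 at the transition state, C6-H6 with a bond order of 0.16 and C3-C1 with a bond order of 0.76.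

B: How far has each bond come?

A: For the bonds to hydrogen, C1-H6 has made 73% of its change in bond order, and C6-H6 has made 82% of its change in bond order. For the carbon-carbon bond, C3-C1 has made 17% of its change in bond order. On the changing bonds in pairs: at the transition state, C3-C1 is less advanced than C1-H6, and C6-H6 is further along than C3-C1 at the transition state.

B: And over all three?

A: By the calculation, on average the three forming and breaking bonds stand at 57% of their change in bond order at the transition state.

B: What charge does the hydrogen carry there?

A: The calculation gives a charge of -0.05 e on H6, with a charge of 0.33 e on C1.

B: Now the energies. Whose are they, and by what convention?

A: The RGD1 data set reports no path followed from this saddle point at a DFT level; it assigned the saddle point to this reaction with a trained classifier; the energies, at B3LYP-D3/TZVP, are the set's own, and the bond orders and charges are ours, at B3LYP-D3(BJ)/def2-SVP on the set's geometries. For the convention, what follows is electronic energy at B3LYP-D3/TZVP in the gas phase wherever nothing else is named, with each barrier counted from the reactant as the data set optimised it on its own.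

B: How high is the barrier?

A: The calculation gives a 93.2 kcal/mol barrier in electronic energy at B3LYP-D3/TZVP in the gas phase (above the reactant as the data set optimised it on its own).

B: And the two sides against each other?

A: The calculation gives a reaction energy of 30.5 kcal/mol in electronic energy at B3LYP-D3/TZVP in the gas phase (between the molecules of the two sides, each as the data set optimised it on its own). For the way back it gives a 62.8 kcal/mol reverse barrier in electronic energy at B3LYP-D3/TZVP in the gas phase (above the separate products, each as the data set optimised it on its own).

B: Then the verdicts, item by item. The barrier?

A: On the barrier: the blind forecast of 66.0 kcal/mol for the barrier in electronic energy at B3LYP-D3/TZVP in the gas phase (above the reactant as the data set optimised it on its own) was 27.2 kcal/mol too low.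

B: The new bond to hydrogen?

A: On C1-H6: the blind forecast of 1.40 Å for C1-H6 at the transition state was 0.14 Å too long, which counts as a hit.

B: The carbon-carbon bond?

A: On C3-C1: the forecast of 2.05 Å for C3-C1 was 0.41 Å too long.

B: And the position of the transition state?

A: On the position: the blind forecast that the transition state would be late does not hold: the saddle point is central.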